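Look with me at what sits on and next to the reacting atoms in this drawing: `C[C:12]1=[CH:9][CH:11]=[C:6](c2ccoc2)[CH2:8][CH2:4]1.Cl[C:10]#[CH:13]>>C[c:12]1[cH:9][cH:11][c:6](-c2ccoc2)[cH:8][cH:4]1.Cl[CH:10]=[CH2:13]`. As drawn, from left to right, this step is a transfer of two hydrogens from a cyclohexadiene to an alkyne, drawn as one step.

Which atoms give up hydrogen? They are C4 and C8, the two methylene carbons of the six-membered ring, bonded to each other. C4 bears H4 and is bonded to C12, which carries a methyl group. C8 bears H8 and is bonded to C6, which carries a furan ring, joined through one of its carbons. The double bonds of the diene are C12-C9 and C11-C6, and C9-C11 is the single bond between them.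

And the partner? It is chloroacetylene, an alkyne of two carbons: C10 carries the chlorine and C13 carries a hydrogen.

What do you find on the right? One product is a benzene ring with the methyl group on C12 and the furan ring on C6. The other is chloroethene, with two hydrogens on C13 and one on C10.

Which bonds are new? H4-C10 and H8-C13 form. Which are gone? C4-H4 and C8-H8 break: H4 passes from C4 to C10, and H8 passes from C8 to C13. C13-C10 drops from a triple to a double bond. In the ring, C8-C4, C8-C6, C4-C12 and C9-C11 gain double-bond character, while C12-C9 and C11-C6 become bonds of the benzene ring.

Reaction energies are differences between the separate, relaxed molecules of the two sides; the two levels differ in how the energy is computed, not in the structures: the geometries are those of B3LYP-D3(BJ)/def2-SVP; the comparison is of electronic energies in the gas phase. From B3LYP-D3(BJ)/def2-SVP to ωB97M-V/def2-TZVP this step's reaction energy goes from -56.8 kcal/mol to -53.7 kcal/mol: the reaction energy shifts by +3.1 kcal/mol. Among the 46 steps counted for this class, the shift has a median of +4.2 kcal/mol, eight of ten from +3.3 kcal/mol to +5.3 kcal/mol; among those counted, this step lies under that span. Given a further step of the class, add 4.2 kcal/mol to its reaction energy at B3LYP-D3(BJ)/def2-SVP to estimate the one at ωB97M-V/def2-TZVP, usually to within 1.1 kcal/mol, as far as that span reaches from the median; that margin is on the change of level alone. On this step: -56.8 kcal/mol plus 4.2 kcal/mol gives -52.6 kcal/mol; the value computed at ωB97M-V/def2-TZVP is -53.7 kcal/mol, 1.1 kcal/mol away, inside the margin; the rule aside, 3.1 kcal/mol separates the value at B3LYP-D3(BJ)/def2-SVP from the value at ωB97M-V/def2-TZVP; since the margin is the span's longer side, a step beyond the end nearer the median can still lie inside it.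

How often such an estimate holds was counted on some computed cases of the class; for further cases it may hold less often.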